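`COC(=O)[N-:4]/[N+:2](C)=[N:8]/C.O=[N+]([O-])[CH:7]=[CH2:1]`

The bonds that have to be made and broken run between the labelled atoms N4, N2, N8, C1 and C7 of this drawing: `COC(=O)[N-:4]/[N+:2](C)=[N:8]/C.O=[N+]([O-])[CH:7]=[CH2:1]>>COC(=O)[N:4]1[N:2](C)[N:8](C)[CH2:1][C@@H:7]1[N+](=O)[O-]`.

As drawn, from left to right, this step is a 1,3-dipolar cycloaddition of an azimine to an alkene.

The azimine is `C/[N:8]=[N+:2](\C)[N-:4]C(=O)OC`, a chain of three nitrogens. N4 is its negatively charged end and carries the methoxycarbonyl group. N2 is the middle atom, with a positive charge and a methyl group. N8 is the opposite end, with a methyl group of its own, and a double bond joins it to N2. The alkene is `[CH2:1]=[CH:7][N+](=O)[O-]`, nitroethene: C7 bears the nitro group and one hydrogen, and C1 is the methylene end. On the product side stands one molecule, `COC(=O)[N:4]1[C@@H:7]([N+](=O)[O-])[CH2:1][N:8](C)[N:2]1C`. Two bonds form. N8-C1 joins the methyl-bearing end of the nitrogen chain to the methylene end of the alkene, and N4-C7 joins the ester-bearing end of the chain to the nitro-bearing carbon. No bond is drawn as broken outright: the double bond N8-N2 drops to a single bond, and the double bond C1-C7 drops to a single bond. The product's five-membered ring runs through N4, N2, N8, C1 and C7. The formal charges on N4 and N2 are gone from the drawing of the product, and C7 is a stereocentre there, drawn with one defined configuration.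

Energies, geometries and harmonic frequencies alike come from B3LYP-D3(BJ)/def2-SVP, gas phase; both reaction energies are taken between the separate, relaxed molecules of the two sides, the reactant side's energy being taken off the product side's; in this class two molecules become one. The electronic reaction energy of this step, -50.3 kcal/mol, becomes -45.8 kcal/mol with zero-point energy: the correction amounts to +4.5 kcal/mol. Every vibration keeps some energy even at absolute zero, its zero-point energy; two molecules end as one, so free motion has turned into further vibrations, and the product side holds more zero-point energy. Over 22,029 computed steps of every class in which two molecules become one (up to 28 non-hydrogen atoms), the median of the corrections is +4.5 kcal/mol and four in five fall between +3.4 kcal/mol and +5.6 kcal/mol; for a similar step of a class not counted here: add 4.5 kcal/mol to its electronic reaction energy; margin 1.1 kcal/mol. That count is mostly of cycloadditions, though, and a whole class of any kind can lie outside its margin. Set apart as this class, 232 counted steps show a median correction of +4.6 kcal/mol, with +4.2 kcal/mol to +5.1 kcal/mol for four in five; this step lies inside that range. For a further step of the class: add 4.6 kcal/mol to its electronic reaction energy to obtain the one with zero-point energy; margin 0.5 kcal/mol, as far as that range reaches from the median; the two margins come from how far the corrections scatter; the error of the level itself is in neither. On this step the rule by the count of molecules gives -45.8 kcal/mol, which is the computed value to the tenth. The class's rule yields -50.3 kcal/mol plus 4.6 kcal/mol, that is -45.7 kcal/mol, and leaves 0.1 kcal/mol to the computed -45.8 kcal/mol: inside the class's margin of 0.5 kcal/mol; on this step the rule by the count of molecules is the closer of the two.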